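Bonds to make and to break in `C[C:3](=[CH2:5])[CH2:9][S@:4](C)=[N:6]C(=O)c1cccnc1>>C[C:3]([CH2:5][N:6](C(=O)c1cccnc1)[S:4]C)=[CH2:9]`: make C5-N6, break C9-S4. The step drawn here, read from left to right, is a [2,3] rearrangement of an allyl sulfilimine to an N-allyl sulfenamide.

On the left stands one neutral molecule, `[CH2:5]=[C:3](C)[CH2:9][S@:4](C)=[N:6]C(=O)c1cccnc1`. Its sulfur, S4, carries a methyl group and the allyl unit through C9, and it has a double bond to N6 as drawn. S4 is also drawn with a defined configuration. The allyl unit reads C9, C3, C5: C9 is the methylene carbon attached to S4, C3 carries a methyl group, and C5 is the terminal methylene carbon of the C5-C3 double bond. N6 carries an acyl group, a carbonyl joined to a pyridine ring.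

On the right stands one neutral molecule as well, `[CH2:9]=[C:3](C)[CH2:5][N:6]([S:4]C)C(=O)c1cccnc1`. The new bond C5-N6 attaches the allyl unit to nitrogen through the end that was free on the left. C9-S4 is lost, and C9 is now the terminal methylene carbon. C5-C3 drops to a single bond and C3-C9 rises to a double bond. The link between sulfur and nitrogen is drawn single on this side, and N6 now has three single bonds, to C5, S4 and the carbonyl carbon. S4 has two bonds, one to N6 and one to its methyl group, and it carries no configuration mark in the product as drawn.

Each reaction energy is the difference between the reactant and the product, each at its lowest located minimum: what the product side has, less what the reactant side has; the class is one in which one molecule becomes another; everything here is at B3LYP-D3(BJ)/def2-SVP in the gas phase, the geometries and harmonic frequencies too. For this step the calculation gives a reaction energy of -22.0 kcal/mol in electronic energy and of -21.4 kcal/mol with zero-point energy: its correction is +0.6 kcal/mol. With the count of molecules unchanged no vibration is won from free motion or lost to it; each vibration holds zero-point energy even at absolute zero, and the correction comes from how stiff the vibrations are on either side. Leaving the class aside and counting all 17,607 computed steps in which one molecule becomes another, none larger than 26 non-hydrogen atoms, the median of the corrections is 0.0 kcal/mol and four in five fall between -0.9 kcal/mol and +1.9 kcal/mol; without a class to go by, the rule by the count of molecules gives the estimate: the electronic reaction energy itself, with a margin of 1.9 kcal/mol. For the 70 steps counted in this class alone the correction has a median of +1.1 kcal/mol and spans +0.6 kcal/mol to +1.3 kcal/mol in four cases of five; this step lies at the lower end of that range. The reaction energy with zero-point energy of a further step of this class is estimated as its electronic reaction energy plus 1.1 kcal/mol, the margin being 0.5 kcal/mol, that range's farthest reach from its median, which covers at least four in five of the counted steps; it is the correction's spread that the margin measures: how accurate the reaction energy is at this level is another matter. On this step the rule by the count of molecules adds nothing: -22.0 kcal/mol against -21.4 kcal/mol computed, 0.6 kcal/mol apart, inside the count's margin of 1.9 kcal/mol. By the class's median, -22.0 kcal/mol plus 1.1 kcal/mol, the estimate for this step is -20.9 kcal/mol: a gap of 0.5 kcal/mol to the computed -21.4 kcal/mol, inside the class's margin of 0.5 kcal/mol; on this step the class's rule is the closer of the two. A basis as small as def2-SVP describes oxidised sulfur poorly. On the same geometries the more reliable ωB97M-V/def2-TZVP gives this step an electronic reaction energy of -15.5 kcal/mol.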